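Student: What has to happen to the ring in `O=[C:9]1[CH:7]=[C:8](Cl)[C@H:2]1C(F)F>>O=[C:9]=[CH:7]/[C:8](Cl)=[CH:2]/C(F)F`, and how high is the barrier to it?

Tutor: Start with the bonds. C9-C2 breaks, and it is the one bond that breaks. C9-C7 rises to a double bond. C8-C2 rises to a double bond. C7-C8 drops to a single bond. No bond forms between atoms that were apart, and these four changes are the whole of the step as drawn.

Now walk round the reactant, `O=[C:9]1[CH:7]=[C:8](Cl)[C@H:2]1C(F)F`, to see where those bonds lie. C9 is the carbonyl carbon: it holds the oxygen and is joined to C7 and to C2. C7 carries a hydrogen and is joined by a double bond to C8. C8 carries the chlorine. C2 carries a hydrogen and the difluoromethyl group and is joined to C8 and to C9. These carbons make a four-membered ring, and C9-C2 is one side of it, so breaking that bond leaves an open chain.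

Then look at the product, `O=[C:9]=[CH:7]/[C:8](Cl)=[CH:2]/C(F)F`. Read from the oxygen, the chain runs through C9, C7, C8 and C2 to the difluoromethyl carbon. C9 has two neighbours, the oxygen and C7, with a double bond to each: that is a ketene. C2 has three neighbours: C8, its hydrogen and the difluoromethyl carbon. The chlorine stays on C8 and the difluoromethyl group stays on C2. Count the double bonds as a check: the reactant has two, the carbonyl and C7-C8, and the product has three, the carbonyl, C9-C7 and C8-C2.

Each number in a solvent rests on single points at the gas-phase geometries, in electronic energy at B3LYP-D3(BJ)/def2-SVP, and is set against the gas phase; the barrier is counted from the minimum at the reactant end of the path; up to 0.5 kcal/mol counts as about the same. For this ring opening the calculation finds a barrier of 22.4 kcal/mol in the gas phase. With the conductor-like model, acetonitrile raises the barrier by 1.2 kcal/mol; toluene raises it by 0.7 kcal/mol. With SMD, acetonitrile raises the barrier by 1.8 kcal/mol; toluene raises it by 1.2 kcal/mol. For acetonitrile SMD leaves the barrier 0.6 kcal/mol above the conductor-like model's, the larger of the two gaps between the models. Charges are IAO charges. The labelled atoms are the ring carbons of the reactant as drawn, C9, C7, C8 and C2, and at them C9-C2 breaks, C9-C7 rises to a double bond, C8-C2 rises to a double bond and C7-C8 drops to a single bond. The labelled atoms bear 0.22 e more charge, whatever its sign, at the transition state than at the reactant end of the path. In every 100 steps computed alike whose labelled atoms bear over 0.10 e more charge, signs aside, at the transition state, acetonitrile in the conductor-like model lowers the barrier in 64, raises it in 15 and leaves it about the same in 21: this step belongs to the 15 with the higher barrier; in SMD acetonitrile raises this step's barrier.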